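In `C[CH:6]([CH3:7])[S@+:3](C)[CH-:8]C#N>>C[CH:6]=[CH2:7].C[S:3][CH2:8]C#N`, H7-C8 has to form, and H7-C7 and C6-S3 have to break. C7-C6 rises to a double bond.

The step drawn here, read from left to right, is an alpha',beta elimination of a free sulfonium ylide over five centres, the ylide carbon taking the beta hydrogen, giving an alkene and a sulfide.

What does the reactant bring to this? In `C[CH:6]([CH3:7])[S@+:3](C)[CH-:8]C#N` the sulfur S3 carries a positive formal charge and its neighbour C8 a negative one, and C8 also bears the cyano group. S3 holds a methyl group as well, and C6, which bears two methyl groups of its own. H7 stands on C7, one of those methyl carbons, so H7 has to pass from C7 to C8, and S3 parts from C6. What comes apart at the end are `C=CC` and `CSCC#N`.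

Where does the geometry come from? The saddle point and the minima on both sides were optimised at B3LYP-D3(BJ)/def2-SVP in gas phase, and every other level here is a single point on those geometries. How high is the barrier, and how far does its number differ from level to level?

What follows is electronic energy at B3LYP-D3(BJ)/def2-SVP in the gas phase, with each barrier counted from the reactant at its lowest located minimum, wherever nothing else is named.

The geometry's own level puts the step at a 17.6 kcal/mol barrier at B3LYP-D3(BJ)/def2-SVP in the gas phase, in electronic energy, above the reactant at its lowest located minimum. Next in line, with the same functional name and another basis set, stands an 18.3 kcal/mol barrier at B3LYP-D3(BJ)/6-31G(d)//B3LYP-D3(BJ)/def2-SVP in the gas phase, in electronic energy, above the reactant at its lowest located minimum. Then comes a second functional on that same basis set, with a 23.4 kcal/mol barrier at M06-2X/6-31G(d)//B3LYP-D3(BJ)/def2-SVP in the gas phase, in electronic energy, above the reactant at its lowest located minimum. A third functional enters on the geometry's own basis set, and the calculation has a 23.2 kcal/mol barrier at ωB97X-D/def2-SVP//B3LYP-D3(BJ)/def2-SVP in the gas phase, in electronic energy, above the reactant at its lowest located minimum. The same name on the remaining basis set brings a 27.3 kcal/mol barrier at ωB97X-D/def2-TZVP//B3LYP-D3(BJ)/def2-SVP in the gas phase, in electronic energy, above the reactant at its lowest located minimum. Closing the line, a fourth functional on that basis set comes to a 27.9 kcal/mol barrier at ωB97M-V/def2-TZVP//B3LYP-D3(BJ)/def2-SVP in the gas phase, in electronic energy, above the reactant at its lowest located minimum.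

Now the reaction energies, in the same order. The geometry's own level assigns the step a reaction energy of -11.5 kcal/mol at B3LYP-D3(BJ)/def2-SVP in the gas phase, in electronic energy, between the separate, relaxed molecules of the two sides. Its companion with the other basis set has a reaction energy of -12.9 kcal/mol at B3LYP-D3(BJ)/6-31G(d)//B3LYP-D3(BJ)/def2-SVP in the gas phase, in electronic energy, between the separate, relaxed molecules of the two sides. For the second functional the figure is a reaction energy of -13.6 kcal/mol at M06-2X/6-31G(d)//B3LYP-D3(BJ)/def2-SVP in the gas phase, in electronic energy, between the separate, relaxed molecules of the two sides. The third functional brings a reaction energy of -11.9 kcal/mol at ωB97X-D/def2-SVP//B3LYP-D3(BJ)/def2-SVP in the gas phase, in electronic energy, between the separate, relaxed molecules of the two sides. On the remaining basis set it has a reaction energy of -10.2 kcal/mol at ωB97X-D/def2-TZVP//B3LYP-D3(BJ)/def2-SVP in the gas phase, in electronic energy, between the separate, relaxed molecules of the two sides. The fourth functional closes with a reaction energy of -10.7 kcal/mol at ωB97M-V/def2-TZVP//B3LYP-D3(BJ)/def2-SVP in the gas phase, in electronic energy, between the separate, relaxed molecules of the two sides.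

What separates each barrier from the one at the geometry's own level? In the same order as before, set against B3LYP-D3(BJ)/def2-SVP, B3LYP-D3(BJ)/6-31G(d)//B3LYP-D3(BJ)/def2-SVP moves the barrier, counted from the reactant at its lowest located minimum, by 0.7 kcal/mol: the two values count as about the same; both barriers are in electronic energy in the gas phase. With the second functional, set against B3LYP-D3(BJ)/def2-SVP, M06-2X/6-31G(d)//B3LYP-D3(BJ)/def2-SVP raises the barrier, counted from the reactant at its lowest located minimum, by 5.8 kcal/mol; both barriers are in electronic energy in the gas phase. The third functional comes in twice, and on the geometry's own basis set, set against B3LYP-D3(BJ)/def2-SVP, ωB97X-D/def2-SVP//B3LYP-D3(BJ)/def2-SVP raises the barrier, counted from the reactant at its lowest located minimum, by 5.6 kcal/mol; both barriers are in electronic energy in the gas phase. On the remaining basis set, set against B3LYP-D3(BJ)/def2-SVP, ωB97X-D/def2-TZVP//B3LYP-D3(BJ)/def2-SVP raises the barrier, counted from the reactant at its lowest located minimum, by 9.7 kcal/mol; both barriers are in electronic energy in the gas phase. Finally, for the fourth functional, set against B3LYP-D3(BJ)/def2-SVP, ωB97M-V/def2-TZVP//B3LYP-D3(BJ)/def2-SVP raises the barrier, counted from the reactant at its lowest located minimum, by 10.3 kcal/mol; both barriers are in electronic energy in the gas phase.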